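Which bonds are broken and which are made between the labelled atoms is read from the reaction as drawn: `COC(=O)[C@@:1]12C[C@@H](OC(C)=O)[C@@H:7]([CH:3]=[CH:5]1)[O:6][C:8]2=O>>COC(=O)[C:1]1=[CH:5][CH:3]=[CH:7][C@H](OC(C)=O)C1.O=[C:8]=[O:6]`. As drawn, from left to right, this step is a retro-Diels-Alder loss of carbon dioxide from the bicyclic adduct of a 2-pyrone and an alkene. Two bonds break, C1-C8 and C7-O6, and no new bond joins two atoms that stand apart in the reactant. That reactant is a bicycle in which three two-atom bridges run between C1 and C7. One bridge is the alkene unit of C5 and C3, with C5 on C1 and C3 on C7. The second is the lactone unit, with C8 on C1 and O6 on C7. The third consists of a methylene carbon on C1 and a carbon bearing the acetoxy group on C7. C1 carries the methyl ester group and no hydrogen, C7 carries one hydrogen, and C8 carries a carbonyl oxygen beside O6. O6-C8 rises to a double bond, and C8 departs with its two oxygens as carbon dioxide. C1-C5 rises to a double bond, C3-C7 rises to a double bond, and C5-C3 drops to a single bond. The other product is a six-membered carbocycle made of C1, C5, C3, C7, the carbon bearing the acetoxy group and the methylene carbon. C1 and C7 are stereocentres in the reactant and double-bonded carbons in this product, whose one stereocentre is the carbon bearing the acetoxy group. Nothing was optimised in a solvent model: the gas-phase geometries are kept, and the energy in such a model is computed on them as they are; the zero of every barrier is the reactant at its lowest located minimum; one level serves throughout, B3LYP-D3(BJ)/def2-SVP, and the energies are electronic. In a conductor-like polarizable continuum model of acetonitrile this step's barrier is 28.8 kcal/mol; in the SMD (solvation model based on density) continuum model of acetonitrile it is 29.0 kcal/mol; the shift with the change of model is +0.2 kcal/mol. With 400 steps of this class counted, a median shift of +0.3 kcal/mol is found, and a span of +0.1 kcal/mol to +0.4 kcal/mol for eight of ten; this step is one of the counted; it lies within that span. For a further step that belongs to this class, the barrier in the SMD model of acetonitrile is estimated as the one in the conductor-like model of acetonitrile plus 0.3 kcal/mol, plus or minus 0.2 kcal/mol (so far does the span reach from its median); that margin is on the change of model alone; at 0.2 kcal/mol the margin is over half of the median's 0.3 kcal/mol: the rule says which way the barrier shifts rather than how far. This step's barrier by the rule is 28.8 kcal/mol plus 0.3 kcal/mol, which is 29.1 kcal/mol, and the calculation in the SMD model of acetonitrile has 29.0 kcal/mol, a distance of 0.1 kcal/mol, inside the margin; without the 0.3 kcal/mol of the rule the gap is 0.2 kcal/mol.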